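I start from what is drawn. The diene of the methyl member is `C[C:9]([CH:2]=[CH2:8])=[CH2:7]`, and that of the chloro member is `Cl[C:9]([CH:2]=[CH2:8])=[CH2:7]`. The partner in both is `C[N:4]=[O:3]`. The product of the methyl member, `CC1=CCN(C)OC1`, is a six-membered ring.

Which bonds must change? C8-N4 forms. C7-O3 forms. C8-C2 drops to a single bond, and C9-C7 drops to a single bond. C2-C9 rises to a double bond. N4-O3 drops to a single bond.

Where does the varied group sit? It sits on C9. C9 takes up no new bond itself. It is joined to C7, the carbon that binds O3. C8, the carbon that binds N4, is at the other end of the diene. I note that and move on.

Now the guess from the structures alone. The forecaster reasoned that the nitroso partner would act as the electrophile and that the barrier should depend on how much electron density the diene can offer. The forecaster thought the methyl group would be a net donor that should steady positive character on the diene carbons. The forecaster judged that chlorine would be a net acceptor, with its lone-pair donation expected to be outweighed by its inductive pull. The forecaster expected the methyl member to have the lower barrier, and it reasoned that the gap should be kept down by the position of the group beside the bonding carbons.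

I need energies now, with one convention: the level is ωB97M-V/def2-TZVP//B3LYP-D3(BJ)/def2-SVP in the gas phase and the energies are given in electronic energy, unless something else is named; a barrier is counted from the separated molecules. On the order of the two barriers, the blind forecast that the methyl member would have the lower barrier does not hold: the barrier in electronic energy above the separated molecules at ωB97M-V/def2-TZVP//B3LYP-D3(BJ)/def2-SVP in the gas phase for the chloro member, 13.5 kcal/mol, is lower than that for the methyl member, 14.8 kcal/mol. I want the difference stated on its own: the barrier in electronic energy above the separated molecules at ωB97M-V/def2-TZVP//B3LYP-D3(BJ)/def2-SVP in the gas phase of the chloro member lies 1.3 kcal/mol below that of the methyl member. The blind forecast of 2.0 kcal/mol for the gap by which the methyl member would lie below the other, both barriers taken in electronic energy above the separated molecules at ωB97M-V/def2-TZVP//B3LYP-D3(BJ)/def2-SVP in the gas phase, came out 3.3 kcal/mol too large.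

Next I look at each transition state. In both members the reacting atoms form a ring of six atoms, endo. I fix the meaning of my terms: bond orders are Wiberg bond orders in the IAO basis, at B3LYP-D3(BJ)/def2-SVP. The group is next to C7. I ask about C7-O3 against C8-N4. For the methyl diene, C8-N4 is further along than C7-O3 at the transition state of the methyl member. Then the other diene: at the transition state of the chloro member, C8-N4 is further along than C7-O3. On the position along the path, the transition state is early in both members. Setting the two saddle points side by side, the two members are about the same in the C8-N4 distance, the C7-O3 distance, the mean share of their change in bond order that the two forming bonds have made and the synchronicity, all at the transition state.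

Where does the step end? In the calculation, the reaction energy in electronic energy between the separate, relaxed molecules of the two sides at ωB97M-V/def2-TZVP//B3LYP-D3(BJ)/def2-SVP in the gas phase for the methyl member, -35.8 kcal/mol, and that for the chloro member, -35.9 kcal/mol, are about the same. Finally I check the geometry's own level, where the barrier in electronic energy above the separated molecules at B3LYP-D3(BJ)/def2-SVP in the gas phase for the methyl member, 5.4 kcal/mol, and that for the chloro member, 4.4 kcal/mol, are about the same.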